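Note to self on one step. The forecaster had the drawn structures, the bonds that change, the level, the medium and the question. It had no number from the calculation, so everything in its reasoning comes from reading the drawing. The step as drawn: `COc1ccc(/[CH:5]=[N+:8](/C)[O-:9])cc1.FC(F)[C:3]#[CH:4]>>COc1ccc([C@H:5]2[N:8](C)[O:9][CH:4]=[C:3]2C(F)F)cc1`. As drawn, from left to right, this step is a 1,3-dipolar cycloaddition of a nitrone to an alkyne. Partner A is `COc1ccc(/[CH:5]=[N+:8](/C)[O-:9])cc1`, which bears C5, N8 and O9, and partner B is `[CH:4]#[C:3]C(F)F`, which bears C3 and C4.

Reading the drawing myself: C5 carries the methoxyphenyl ring and one hydrogen, and it is double-bonded to N8. N8 carries a methyl group and a formal positive charge, and O9 carries the formal negative charge. In partner B, C3 carries the difluoromethyl group, C4 carries the terminal hydrogen, and the two are joined by a triple bond. Two bonds form, C5-C3 and O9-C4. The product ring has five atoms: C5, N8, O9, C4 and C3. C5-N8 drops to a single bond, C3-C4 ends as the ring double bond, and the formal charges are gone in the product. The aryl and difluoromethyl groups end up on neighbouring ring atoms, C5 and C3.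

Now the forecaster's route. The forecaster reasoned that the methoxyphenyl group would feed electron density into the nitrone and, mistakenly, that this would make C5 its nucleophilic end, which in a nitrone is the oxygen. It reasoned that the difluoromethyl group would make C4 the electrophilic site of the alkyne. From its mistaken view of the nitrone, the forecaster judged the pairing of C5 with C3 to be less than ideal. It expected that supposed mismatch to push the barrier somewhat above a typical value. The forecaster also expected an extra cost for bending the linear alkyne.

For the geometry, the forecaster expected O9-C4 to be the shorter partial bond. It reasoned that O9 would attack the terminal, more electrophilic C4, and that the bond to the substituted C3 would trail. Both partial bonds should still be long. The forecaster expected a central transition state, roughly midway along the path.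

Over to the calculation. The path has a single stage. For the new carbon-carbon contact, the optimised saddle point has C5-C3 at 2.25 Å at the transition state, and the forecast of 2.28 Å for C5-C3 was 0.03 Å too long, which counts as a hit. The oxygen side has O9-C4 at 1.99 Å. The forecast of 2.12 Å for O9-C4 was 0.13 Å too long, which counts as a hit. For reference, the closed ring has C5-C3 at 1.51 Å at the product end of the path and O9-C4 at 1.35 Å.

Lengths alone leave open how much bonding exists at the saddle point. The bond orders are of Wiberg's kind, in the IAO basis and the charges are IAO charges, at B3LYP-D3(BJ)/def2-SVP. The two new contacts carry a bond order of 0.29 for C5-C3 at the transition state and a bond order of 0.39 for O9-C4. The bonds already present in the partners stand at a bond order of 1.35 for C5-N8, a bond order of 2.44 for C3-C4 and a bond order of 1.19 for N8-O9. How far along is that? C5-C3 has made 30% of its change in bond order, and O9-C4 has made 34% of its change in bond order. On average the two forming bonds stand at 32% of their change in bond order. The blind forecast that the transition state would be central does not hold: this is an early transition state.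

Where does the charge go on the way to the saddle point? Partner A has given up 0.11 e of charge at the transition state, and partner B has taken up 0.11 e of charge at the transition state. Next, the orbitals of the free partners. The occupied side offers the HOMO of partner A at -5.3 eV at B3LYP-D3(BJ)/def2-SVP and the HOMO of partner B at -8.5 eV at B3LYP-D3(BJ)/def2-SVP. The empty side offers the LUMO of partner A at -1.2 eV at B3LYP-D3(BJ)/def2-SVP and the LUMO of partner B at -0.1 eV at B3LYP-D3(BJ)/def2-SVP. The gap from the HOMO of partner A to the LUMO of partner B at B3LYP-D3(BJ)/def2-SVP, 5.2 eV, is smaller than the gap from the HOMO of partner B to the LUMO of partner A at B3LYP-D3(BJ)/def2-SVP, 7.2 eV.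

Energies only from here on. Here the level is M06-2X/def2-TZVP//B3LYP-D3(BJ)/def2-SVP in the gas phase, energies are told in electronic energy and a barrier is measured from the complex of the two partners, save where something else is named. What does each partner pay for its saddle-point shape? The electronic distortion energy of partner B at B3LYP-D3(BJ)/def2-SVP in the gas phase, 11.4 kcal/mol, is smaller than that of partner A, 14.8 kcal/mol. On the other side of the ledger stands an electronic interaction energy of -20.5 kcal/mol between the two distorted partners at the transition state at B3LYP-D3(BJ)/def2-SVP in the gas phase. The 14.8 kcal/mol of electronic energy to distort partner A, the 11.4 kcal/mol of electronic energy to distort partner B and the electronic interaction energy of -20.5 kcal/mol between them add up to the barrier of 5.7 kcal/mol in electronic energy above the separated molecules at B3LYP-D3(BJ)/def2-SVP in the gas phase. From the complex, the calculation has a barrier of 15.7 kcal/mol above the complex of the two partners, in electronic energy at B3LYP-D3(BJ)/def2-SVP in the gas phase. The depth of the complex is no sharp number here: in a double-zeta basis close partners borrow each other's basis functions, and that lowers both the complex and the transition state by a few kcal/mol against the separated molecules.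

Two continuum media are worth noting for later. The barrier, counted from the separated molecules, rises by 2.3 kcal/mol on the way from the gas phase into a conductor-like polarizable continuum model of toluene, at B3LYP-D3(BJ)/def2-SVP, in electronic energy. The barrier, counted from the separated molecules, rises by 4.3 kcal/mol on the way from the gas phase into a conductor-like polarizable continuum model of acetonitrile, at B3LYP-D3(BJ)/def2-SVP, in electronic energy. Across the full step, the calculation gives a reaction energy that comes to -40.7 kcal/mol between the minima at the two ends of the path, in electronic energy at M06-2X/def2-TZVP//B3LYP-D3(BJ)/def2-SVP in the gas phase.

Last comes a barrier of 19.8 kcal/mol above the complex of the two partners, in electronic energy at M06-2X/def2-TZVP//B3LYP-D3(BJ)/def2-SVP in the gas phase. The blind forecast of 20.0 kcal/mol for the barrier in electronic energy above the complex of the two partners at M06-2X/def2-TZVP//B3LYP-D3(BJ)/def2-SVP in the gas phase was 0.2 kcal/mol too high, which counts as a hit.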